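Bonds to make and break in `[H]/N=[C:7]1\[C:3](=O)[NH:5][CH2:9]1>>[NH:5]=[CH2:9].N=[C:7]=[C:3]=O`: C9-C7 breaks, N5-C3 breaks, C3-C7 rises to a double bond and C9-N5 rises to a double bond. In this step, as in every member of its class, a carbon-carbon bond breaks, a carbon-nitrogen bond breaks, a carbon-carbon single bond becomes a double bond and a carbon-nitrogen single bond becomes a double bond; the members are steps that start from one molecule, all from two public data sets and recomputed here. For the class it counts which bonds change and which of them share an atom, nothing else in the molecule; no member has more than 9 non-hydrogen atoms.

The reactant `[H]/N=[C:7]1/[CH2:9][NH:5][C:3]1=O` is a four-membered lactam, with the ring sequence C7, C3, N5, C9 and back to C7. C3 is the ring carbonyl carbon, double-bonded to its oxygen and joined to N5 as an amide link. N5 carries one hydrogen. C9 is a methylene carbon, with two hydrogens, lying between N5 and C7. C7 carries no hydrogen; outside the ring it has a double bond to an imine nitrogen, and that nitrogen carries one hydrogen. The two bonds that break share no atom. Each of the two bonds that gain order shares one atom with each breaking bond, and every reacting atom stands in exactly two of the four changes. At the saddle point the reacting atoms form a ring of four atoms. Two molecules come out. One is methanimine `[CH2:9]=[NH:5]`, with a new double bond between C9 and N5; C9 bears two hydrogens, N5 one. The other is `N=[C:7]=[C:3]=O`, an open chain of cumulated double bonds running from the imine nitrogen through C7 and C3 to the oxygen, with no hydrogen on C7 or C3.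

Both barriers count from the minimum at the reactant end of the path, at B3LYP-D3(BJ)/def2-SVP, with geometries and harmonic frequencies of that level, as an ideal gas at 298.15 K and 1 atm; in this class one molecule passes through the saddle point. A free energy of activation holds more than the electronic barrier: the changes in zero-point energy and thermal enthalpy, and the entropy change times minus the temperature. In electronic energy the barrier is 76.2 kcal/mol, in free energy 71.1 kcal/mol: this step's correction comes to -5.1 kcal/mol. Taken alone the entropy term amounts to -1.6 kcal/mol; with one molecule, translation is kept and rotation nearly so, and what changes is vibration. -3.5 kcal/mol is the median correction over 77 of the class's steps, and -4.7 kcal/mol to -2.2 kcal/mol holds four in five of them; the step told here lies under that range. To estimate a further step of this class, take 3.5 kcal/mol off its electronic barrier and expect to be within 1.3 kcal/mol, as for at least four in five counted steps. Tried on this step: 76.2 kcal/mol with 3.5 kcal/mol taken off comes to 72.7 kcal/mol; the calculation gives 71.1 kcal/mol: 1.6 kcal/mol off, outside the margin.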